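Start with the groups around the reacting atoms in this step: `CC[C@@:8]1(CC(=O)OC)[CH2:4][C:6](=O)[O:3]1>>CC[C:8](CC(=O)OC)=[O:3].O=[C:6]=[CH2:4]`. What do you see on the left? The ring holds four atoms: the oxygen O3, the carbonyl carbon C6, the methylene carbon C4 and the carbon C8. So you are looking at a four-membered lactone, with O3 and C6 as the ester link inside the ring.

What sits on C8? It carries an ethyl group and a methylene that leads to a methyl ester group, along with its ring bonds to O3 and C4. That makes four different groups, and C8 is a stereocentre as drawn. What sits on C4? Two hydrogens, beside its ring bonds to C6 and C8. C6 bears the carbonyl oxygen in addition to its ring bonds to C4 and O3. The ester group of the side chain carries no labels: none of its atoms changes a bond in this step.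

Now read the right-hand side. You get two products, the keto ester `CC[C:8](=[O:3])CC(=O)OC` and ketene `[CH2:4]=[C:6]=O`, and every atom of the lactone ends up in one of them. Which bonds have to go? C4-C8 breaks and O3-C6 breaks, and these two ring bonds share no atom. What becomes of the other two ring bonds? C4-C6 rises to a double bond, the carbon-carbon double bond of ketene. C8-O3 rises to a double bond, the ketone carbonyl of the keto ester. C6 then holds two double bonds, one to C4 and one to its carbonyl oxygen. C8 now carries the ethyl group, the methylene of the side chain and a doubly bonded O3, so the keto ester has no stereocentre at that carbon.

How high is the saddle point of this step? Each number in a solvent rests on single points at the gas-phase geometries, in electronic energy at B3LYP-D3(BJ)/def2-SVP, and is set against the gas phase; the barrier is counted from the minimum at the reactant end of the path; up to 0.5 kcal/mol counts as about the same. For this fragmentation the calculation gives a barrier of 50.1 kcal/mol in the gas phase. In the conductor-like model acetonitrile raises the barrier by 0.7 kcal/mol and toluene raises it by 0.4 kcal/mol: the second counts as about the same as in the gas phase. In SMD acetonitrile raises the barrier by 0.8 kcal/mol and toluene raises it by 0.6 kcal/mol. For each solvent the two continuum models, the conductor-like one and SMD, give barriers within 0.5 kcal/mol of each other. By charge is meant the IAO charge. The labelled atoms as drawn are the ring oxygen O3, the methylene carbon C4, the carbonyl carbon C6 and the substituted carbon C8: C4-C8 and O3-C6 break, while C4-C6 and C8-O3 each rise to a double bond. The labelled atoms bear 0.21 e more charge, whatever its sign, at the transition state than at the reactant end of the path. Take 100 steps computed alike whose labelled atoms bear over 0.10 e more charge, signs aside, at the transition state: acetonitrile in the conductor-like model lowers the barrier in 64 of them, leaves it about the same in 20 and raises it in 16; this step is among the 16 with the higher barrier; in SMD acetonitrile raises this step's barrier.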